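Let us start with what stands on the board. Our reactant is `[H]/N=[CH:2]\[O:4][CH3:3]`, and it has only a handful of atoms. C2 is the imine carbon: it carries a double bond to nitrogen, one hydrogen of its own, and a single bond to O4. On the other side of O4 sits the methyl carbon C3, and H3 is one of the hydrogens on that methyl group. Apart from the imine nitrogen, every substituent on the reacting atoms is a hydrogen.

The products are `[CH2:3]=[O:4]` and `[CH2:2]=N`. To get there, C2-H3 forms, C3-H3 breaks and C2-O4 breaks, while C3-O4 rises to a double bond. The atoms C2, O4, C3 and H3 make up a ring of four atoms at the transition state.

What would one say without a computer? The forecaster reasoned that a hydrogen passing across such a small ring would have poor overlap on its way. It expected a very large barrier for that reason. The forecaster judged C2-O4 to be the weakest link, and it thought that this bond should stretch before the hydrogen reached its midpoint. The new bond C2-H3 would then be completed beyond the saddle point, so C2-O4 was expected to change before C2-H3. The forecaster pictured a step with little driving force either way, so the transition state should sit in the middle of the path. It also expected a single passage with no intermediate.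

Now we walk along the path, and we need two conventions. For the energies, what follows is electronic energy at B3LYP-D3(BJ)/def2-SVP in the gas phase wherever nothing else is named, with each barrier counted from the minimum at the reactant end of the path. For the bonds, the bond orders are of Wiberg's kind, in the IAO basis.

We look at the start of the stretch and ask where H3 stands relative to its two carbons, and how long the bond from C2 to oxygen is. In the calculation, 2% into the stretch of the path in which the bonds change, the electronic energy at B3LYP-D3(BJ)/def2-SVP in the gas phase stands at 20.2 kcal/mol above the minimum at the reactant end of the path; C2-H3 is 2.13 Å long (bond order 0.01), C3-H3 is 1.11 Å long (0.94), C2-O4 is 1.48 Å long (0.91).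

Next we go to the top of the path and look at the same three bonds, with our eye on H3 between C3 and C2. There, 61% into that stretch the energy stands at 87.5 kcal/mol; C2-H3 is 1.44 Å long (bond order 0.36), C3-H3 is 1.33 Å long (0.49), C2-O4 is 1.93 Å long (0.35).

How high is that top? The path's own level yields an 87.5 kcal/mol barrier in electronic energy above the minimum at the reactant end of the path at B3LYP-D3(BJ)/def2-SVP in the gas phase. A single-point energy on the same geometries gives an 89.8 kcal/mol barrier in electronic energy above the minimum at the reactant end of the path at ωB97M-V/def2-TZVP//B3LYP-D3(BJ)/def2-SVP in the gas phase. On the height, the blind forecast of 72.0 kcal/mol for the barrier in electronic energy above the minimum at the reactant end of the path at B3LYP-D3(BJ)/def2-SVP in the gas phase came out 15.5 kcal/mol too low.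

Where on the path does the saddle point lie? The blind forecast that the transition state would be central holds: judged by how far the bond changes have come, the transition state is central.

Do the bonds change one by one? Concerning the sequence, the forecast that C2-O4 would change before C2-H3 along the path has the numbers leaning its way: they put C2-O4 ahead, though not by enough on every measure for a firm call.

That leaves the profile as a whole, and as for its shape, the forecast that the path would run in one stage holds: the path has a single stage.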